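`C[C:2](=O)[C:8]1(c2cccnc2)[CH:5]=[CH:4][CH:1]=[CH:6]1>>C[C:2](=O)[C@H:5]1[C:8](c2cccnc2)=[CH:6][CH:1]=[CH:4]1`

`COC(=O)C[C:8]1([C:2](C)=O)[CH:5]=[CH:4][CH:1]=[CH:6]1>>COC(=O)C[C:8]1=[CH:6][CH:1]=[CH:4][C@@H:5]1[C:2](C)=O`

Read from left to right, both reactions drawn here are of one class: each is a [1,5]-sigmatropic shift of an acyl group around a cyclopentadiene ring.

One group separates the two starting materials: the 3-pyridyl member carries a pyridine ring on C8, joined through a ring carbon one atom away from the ring nitrogen, and the (methoxycarbonyl)methyl member carries a methylene on C8 that bears a methyl ester. The rest of the two molecules is drawn alike. Each is a cyclopentadiene ring with C8 as its saturated carbon, and C8 holds two substituents: the changed group and an acetyl group, whose carbonyl carbon is C2. The ring reads C8, C5, C4, C1, C6, with double bonds at C5-C4 and C1-C6. In both reactions C2-C5 forms and C2-C8 breaks, which places the acetyl group on the neighbouring ring carbon. The changed group sits directly on C8, an atom that loses a bond, and it is not itself a reacting group. C8-C6 and C4-C1 each rise to a double bond, while C5-C4 and C1-C6 each drop to a single bond. Each product is again a cyclopentadiene, with C5 as the saturated ring carbon, holding a hydrogen and the acetyl group, and the changed group remains on C8, now a double-bonded ring carbon.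

The kind of energy and the level stay the same throughout: electronic energy, at B3LYP-D3(BJ)/def2-SVP; both media use one set of geometries, optimised in the gas phase; two barriers that lie 1.0 kcal/mol or less apart count as too close to call; for either member a barrier is the height above the reactant at its lowest located minimum. In the gas phase the barrier is 15.5 kcal/mol for the 3-pyridyl member and 20.3 kcal/mol for the (methoxycarbonyl)methyl member: the 3-pyridyl member has the lower barrier, by 4.8 kcal/mol. The barriers in a conductor-like polarizable continuum model of toluene are 15.8 kcal/mol for the 3-pyridyl member and 20.5 kcal/mol for the (methoxycarbonyl)methyl member: the 3-pyridyl member has the lower barrier, by 4.7 kcal/mol. Set against the gas phase, the conductor-like model of toluene moves the 3-pyridyl member's barrier by +0.3 kcal/mol and the (methoxycarbonyl)methyl member's by +0.2 kcal/mol; taken as the (methoxycarbonyl)methyl member's barrier less the 3-pyridyl member's, the gap is +4.8 kcal/mol in the gas phase and +4.7 kcal/mol in the conductor-like model of toluene, a move of 0.1 kcal/mol. Across 119 counted pairs of 98 reactions in this class, 0.2 kcal/mol is the median size of a barrier's move and 0.1 kcal/mol that of a gap's; eight of ten gaps move by 0.3 kcal/mol or less; where the gap is called in the gas phase, in 33 pairs, the order holds in the conductor-like model of toluene in 29, turns in none and is too close to call in 4; this pair is one of those counted. Where a further pair of the class comes in, the gap in the gas phase stands for the gap in the conductor-like model of toluene, give or take 0.3 kcal/mol in eight cases of ten; a barrier by itself moves by 0.2 kcal/mol in the median, at least twice as far as a gap (0.1 kcal/mol); these numbers are on the change of medium alone, not on how true the continuum model is. Worked on this pair: a move of 0.1 kcal/mol, within the allowance of 0.3 kcal/mol; the pair's order holds: the 3-pyridyl member has the lower barrier in the gas phase and in the conductor-like model of toluene.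

How often such an estimate holds was counted on some computed cases of the class; for further cases it may hold less often.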